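`Fc1cccc([C:1]#[CH:6])c1.C[B:9](Cl)[Cl:2]`

This case starts from two small molecules. In the aryl alkyne the triple bond joins C1 to C6: C1 bears a benzene ring with a fluorine in the meta position, and C6 bears one hydrogen. In the boron partner, B9 bears a methyl group and two chlorine atoms, and one of those chlorines is labelled Cl2. As drawn, the reaction is `Fc1cccc([C:1]#[CH:6])c1.C[B:9](Cl)[Cl:2]>>C[B:9](Cl)/[C:1](c1cccc(F)c1)=[CH:6]\[Cl:2]`.

As drawn, from left to right, this step is a haloboration of an alkyne, boron and the halogen adding to one side over four centres.

Reading across the arrow, C1 gains B9 as a new neighbour, C6 gains Cl2, and B9 keeps its methyl group and its second chlorine. On the right of the arrow C1 still carries the ring, C6 still carries its hydrogen, and the link between them is drawn as a double bond. Two bonds form, C1-B9 and C6-Cl2, and one breaks, B9-Cl2. Cl2 leaves B9 and ends on C6, and the drawing places B9 and Cl2 on the same side of the double bond.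

Energies and positions on the path lie outside what a drawing can give, and they take up the rest of this discussion. What follows is electronic energy at B3LYP-D3(BJ)/def2-SVP in the gas phase, with each barrier counted from the complex of the two partners, wherever nothing else is named. By bond order is meant the Wiberg bond order in the IAO basis.

Where, then, does the transition state lie? The transition state lies at 42% of the stretch of the path in which the bonds change. The atoms to read at that saddle point are C1, C6, B9 and Cl2, the four that carry the changing bonds. Once 42% of the stretch of the path in which the bonds change lies behind, the electronic energy at B3LYP-D3(BJ)/def2-SVP in the gas phase has come to 23.6 kcal/mol above the complex of the two partners; C1-B9 measures 1.74 Å (bond order 0.60), C6-Cl2 measures 2.42 Å (0.25), B9-Cl2 measures 1.96 Å (0.78).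

How high is the barrier of this step? The calculation gives a barrier of 23.6 kcal/mol in electronic energy above the complex of the two partners at B3LYP-D3(BJ)/def2-SVP in the gas phase. A second figure stands right beside it, a barrier of 25.1 kcal/mol in electronic energy above the complex of the two partners at ωB97M-V/def2-TZVP//B3LYP-D3(BJ)/def2-SVP in the gas phase.

Which of the two forming bonds has come further at that transition state, C1-B9 or C6-Cl2? C1-B9 is further along than C6-Cl2 at the transition state. And how do C1-B9 and the breaking bond compare there? C1-B9 is further along than B9-Cl2 at the transition state. And do C6-Cl2 and B9-Cl2, the two bonds at Cl2, change together or one after the other? Along the path C6-Cl2 and B9-Cl2 change together. For the step as a whole, along the path the bonds change in one stage.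

Then the atom to follow is Cl2, bonded to B9 on the left of the arrow and to C6 on the right. Once 75% of the stretch of the path in which the bonds change lies behind, the electronic energy at B3LYP-D3(BJ)/def2-SVP in the gas phase has come to 6.4 kcal/mol above the complex of the two partners; C1-B9 measures 1.58 Å (bond order 0.90), C6-Cl2 measures 1.87 Å (0.92), B9-Cl2 measures 2.31 Å (0.32).

The point at 75% of that stretch is not the path's end: its energy stands 15.4 kcal/mol above the minimum at the product end of the path. Last comes a -9.0 kcal/mol reaction energy in electronic energy between the minima at the two ends of the path at B3LYP-D3(BJ)/def2-SVP in the gas phase.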